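Which bonds have to be made and broken in `C[N+:7](=[CH2:4])[N-:3]C(=O)C(F)(F)F.CC(=O)[C:1](C)=[CH2:5]>>CC(=O)[C@:1]1(C)[N:3](C(=O)C(F)(F)F)[N:7](C)[CH2:4][CH2:5]1`?

As drawn, from left to right, this step is a 1,3-dipolar cycloaddition of an azomethine imine to an alkene.

Two bonds have to be made: C4-C5 and N3-C1. No bond breaks outright. C4-N7 drops to a single bond, and C5-C1 drops to a single bond.

Now take the molecules one at a time and see what sits at those atoms. The azomethine imine, `[CH2:4]=[N+:7](C)[N-:3]C(=O)C(F)(F)F`, has a reacting unit of three atoms that runs C4, N7, N3. C4 is a methylene end, joined to N7 by a double bond. N7 carries a methyl group and the formal positive charge. N3 is joined to N7 by a single bond, and it carries the formal negative charge and a trifluoroacetyl group.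

The alkene, `[CH2:5]=[C:1](C)C(C)=O`, has its double bond between C5 and C1. C5 is a methylene end. C1 carries a methyl group and an acetyl group, and the carbonyl carbon of that acetyl group is bonded directly to C1.

The product, `CC(=O)[C@@:1]1(C)[CH2:5][CH2:4][N:7](C)[N:3]1C(=O)C(F)(F)F`, contains a five-membered ring made of C1, N3, N7, C4 and C5. Neither nitrogen in it bears a formal charge. C1 now holds four different groups and is drawn with one defined configuration.

Every barrier here is an electronic energy at B3LYP-D3(BJ)/def2-SVP; the zero of every barrier is the separated molecules; no structure was relaxed in a solvent model: each such model acts on the gas-phase geometries as they are.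

For this step a barrier of 4.7 kcal/mol in a conductor-like polarizable continuum model of acetonitrile stands beside one of 4.1 kcal/mol in the SMD (solvation model based on density) continuum model of acetonitrile: the change of model shifts the barrier by -0.6 kcal/mol.

In the class as counted, 247 steps, the median of the shifts is -0.7 kcal/mol, and -1.2 kcal/mol to -0.4 kcal/mol is the span of eight in ten; this step, itself counted, lies within that span.

As for a further step of this class, its barrier in the conductor-like model of acetonitrile less 0.7 kcal/mol stands for the one in the SMD model of acetonitrile, plus or minus 0.5 kcal/mol (so far does the span reach from its median); the margin is on the shift alone, not on how true either model is; more than half of the median shift is margin here (0.5 kcal/mol of 0.7 kcal/mol): the direction carries to a further step, the size much less so.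

Carried out on this step, the rule gives 4.7 kcal/mol less 0.7 kcal/mol, that is 4.0 kcal/mol; computed in the SMD model of acetonitrile, the barrier is 4.1 kcal/mol, so that 0.1 kcal/mol lies between the two, inside the margin; without the 0.7 kcal/mol of the rule the gap is 0.6 kcal/mol. For steps of this kind the more reliable ωB97M-V/def2-TZVP puts the gas-phase barrier about 6 kcal/mol higher than B3LYP-D3(BJ)/def2-SVP does.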